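`C[C:5](=[O:1])[CH:2]=[C:10]=[O:9].CC(C)(C)[CH:7]=[O:8]`

Methyl on C5, tert-butyl on C7, one hydrogen each on C2 and C7: that is what the drawing puts at the reacting atoms in `C[C:5](=[O:1])[CH:2]=[C:10]=[O:9].CC(C)(C)[CH:7]=[O:8]>>CC(C)(C)[C@@H:7]1[O:1][C:5](C)=[CH:2][C:10](=[O:9])[O:8]1`. As drawn, from left to right, this step is a [4+2] cycloaddition of an alpha-oxoketene with a carbonyl compound to a 1,3-dioxin-4-one. Left-hand partner, `C[C:5](=[O:1])[CH:2]=[C:10]=[O:9]`: a ketene, with C2 double-bonded to C10 and C10 double-bonded to O9, plus an acetyl group on C2 whose carbonyl is C5 and O1. Right-hand partner, `CC(C)(C)[CH:7]=[O:8]`: an aldehyde, carbonyl C7 and O8, with the tert-butyl group as its one carbon substituent. Product, `C[C:5]1=[CH:2][C:10](=[O:9])[O:8][C@H:7](C(C)(C)C)[O:1]1`: a single molecule built on a six-membered ring. Two bonds form, O1-C7 and C10-O8. C7-O8 drops to a single bond, and so do O1-C5 and C2-C10. C5-C2 rises to a double bond. Going round the ring: C7, O1, C5, C2, C10, O8, back to C7. In the product C10 is an ester carbon, double-bonded to O9 and single-bonded to O8. C7 carries both O1 and O8 and is drawn as a stereocentre with a defined configuration. The comparison is of electronic energies in the gas phase; the two levels differ in how the energy is computed, not in the structures: the geometries are those of B3LYP-D3(BJ)/def2-SVP; by reaction energy is meant the difference between the separate, relaxed molecules of the two sides. This step's reaction energy is -29.1 kcal/mol at B3LYP/def2-SVP and -35.1 kcal/mol at B3LYP-D3(BJ)/def2-SVP; that is a shift of -6.0 kcal/mol. Within the class, over 473 counted steps, shifts run from -7.6 kcal/mol to -4.3 kcal/mol in eight cases of ten, with a median of -6.1 kcal/mol; among those counted, this step lies inside that span. With a further step of this class in hand, take 6.1 kcal/mol off its reaction energy at B3LYP/def2-SVP to estimate the one at B3LYP-D3(BJ)/def2-SVP; 1.8 kcal/mol is the margin (how far that span reaches from its median); that margin is on the change of level alone. This step by the rule: -29.1 kcal/mol less 6.1 kcal/mol comes to -35.2 kcal/mol; at B3LYP-D3(BJ)/def2-SVP the calculation gives -35.1 kcal/mol; the two values lie 0.1 kcal/mol apart, inside the margin.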